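`c1(sc2c(c1)S(N([C@H](CC)C(O)=O)C2)(=O)=O)C#C[CH2:4][CH:5]1[CH2:6][CH2:2][CH2:1][CH2:7][CH2:3]1`

This molecule holds a fused pair of rings and a separate ring at the end of a chain. A thiophene shares a bond with a five-membered ring that contains the sulfonyl sulfur and a nitrogen, and that nitrogen carries a carbon bearing an ethyl group and a carboxylic acid. From the thiophene an alkyne runs out to the methylene C4, and C4 is bonded to C5 of a six-membered carbon ring.

`c1(sc2c(c1)S(N([C@H](CC)C(O)=O)C2)(=O)=O)C#C[CH2:4][CH:5]1[CH2:6][CH2:2][CH2:1][CH2:7][CH2:3]1`

The moving part is the ring C5-C6-C2-C1-C7-C3. The motion is a cyclohexane ring leaving its chair. Your question was plain: what does that cost in energy? C4 on C5 is equatorial in the starting chair. The ring sets out as a chair and ends as a twist-boat. The source of both geometries and energies is OrbMol v2 (a neural network potential).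

The forecaster looked at the drawing, saw an ordinary saturated ring with a sole substituent, and reasoned that the cost of leaving the chair ought to stay close to that of the parent ring. It pictured the ring passing through a half-chair-like region where several ring atoms came nearly into a plane, eclipsing neighbouring carbon-hydrogen bonds and opening ring angles, and it took that strain as the source of the barrier. The substituent seemed to matter little, for C4 was a slim methylene and the alkyne held the bicycle and the acid away behind a rigid rod. The forecaster also assumed, mistakenly, that in the gas phase the acid had nothing nearby to bond with; a sulfonyl oxygen is within reach of its O-H. Starting equatorial, C4 could stay pseudo-equatorial along the way, adding at worst a tiny penalty if the eclipsing around C5 involved C4 instead of hydrogen. The branch point might also sit away from the flattest segment, which would hold the barrier near the parent value. The twist-boat, with its leftover eclipsing and flagpole contacts, was placed well above the chair yet clearly below the top of the barrier.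

Here is the answer. The scale is gas-phase electronic energy, from the starting form, except where stated. The ring has to pay a barrier of 11.4 kcal/mol in electronic energy. A single initial conformer stands behind the barrier. For the barrier in electronic energy the forecast was 10.8 kcal/mol, 0.6 kcal/mol too low. Thermal terms leave a free energy barrier of 11.3 kcal/mol at 298 K (low modes after Grimme). The end lies 5.9 kcal/mol above the start in electronic energy. On the end minus the start in electronic energy the forecaster said 5.8 kcal/mol, which is 0.1 kcal/mol too low. The free energy of the step at 298 K comes to 5.5 kcal/mol. The potential stands in for ωB97M-V/def2-TZVPD. The total pucker of the ring reads 0.58 Å at the saddle, against 0.57 Å in the chair and 0.79 Å in the twist-boat. The twist-boat then faces 5.5 kcal/mol in electronic energy for the reverse step. This is the first leg of a ring inversion; the way on to the other chair was not computed.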